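The bonds to make in `c1csc([C:9]#[N+:4][O-:8])c1.CC[C:6]#[CH:1]>>CC[c:6]1[o:8][n:4][c:9](-c2cccs2)[cH:1]1` are C9-C1 and O8-C6. C9 carries the thiophene ring, C6 the ethyl group and C1 a hydrogen. Nothing is drawn as breaking: C9-N4 and C1-C6 are triple bonds on the left and ring bonds on the right, and O8 stays on N4, so the product has a ring of five atoms, O8, N4, C9, C1 and C6.

The step drawn here, read from left to right, is a 1,3-dipolar cycloaddition of a nitrile oxide to an alkyne.

What I want pinned down for later: how high is the saddle point between the two ends, and how many different numbers can honestly be called its barrier? Which kind of energy, which zero, which level, which medium?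

Convention for these notes: energies are given in electronic energy at ωB97M-V/def2-TZVP//B3LYP-D3(BJ)/def2-SVP in the gas phase and a barrier is counted from the separated molecules, unless something else is named. On that footing the calculation gives a barrier of 13.9 kcal/mol above the separated molecules, in electronic energy at ωB97M-V/def2-TZVP//B3LYP-D3(BJ)/def2-SVP in the gas phase. That bare electronic number is the starting point, and the kinds of energy go on from there.

Next term along: the step has a barrier of 14.2 kcal/mol above the separated molecules, in electronic energy with zero-point energy at ωB97M-V/def2-TZVP//B3LYP-D3(BJ)/def2-SVP in the gas phase. The enthalpy of activation is the difference in enthalpy between the saddle point and the separated molecules, with thermal and zero-point terms included in each. Here the step has a barrier of 14.0 kcal/mol above the separated molecules, in enthalpy at ωB97M-V/def2-TZVP//B3LYP-D3(BJ)/def2-SVP in the gas phase.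

Free energy next: the step has a barrier of 25.7 kcal/mol above the separated molecules, in free energy (harmonic, 1 atm) at ωB97M-V/def2-TZVP//B3LYP-D3(BJ)/def2-SVP in the gas phase. The same switch can be read on the geometry's own level: at B3LYP-D3(BJ)/def2-SVP in the gas phase, free energy (harmonic, 1 atm) in place of electronic energy raises the barrier, counted from the separated molecules, by 11.8 kcal/mol. Next the low modes get their own treatment, and the step shows a barrier of 26.9 kcal/mol above the separated molecules, in free energy (low modes after Grimme, 1 atm) at ωB97M-V/def2-TZVP//B3LYP-D3(BJ)/def2-SVP in the gas phase. The standard state is the remaining choice, and its other setting gives a barrier of 23.8 kcal/mol above the separated molecules, in free energy (harmonic, 1 M) at ωB97M-V/def2-TZVP//B3LYP-D3(BJ)/def2-SVP in the gas phase. Both choices at once leave the step with a barrier of 25.0 kcal/mol above the separated molecules, in free energy (low modes after Grimme, 1 M) at ωB97M-V/def2-TZVP//B3LYP-D3(BJ)/def2-SVP in the gas phase.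

Now hold the geometries still and swap the electronic method: with the saddle point and the minima on both sides kept as optimised at B3LYP-D3(BJ)/def2-SVP, the barrier in electronic energy above the separated molecules in the gas phase comes to 10.2 kcal/mol at B3LYP-D3(BJ)/def2-SVP, 15.3 kcal/mol at M06-2X/6-311+G(d,p), 14.9 kcal/mol at ωB97X-D/6-311+G(d,p) and 13.9 kcal/mol at ωB97M-V/def2-TZVP. As a shift, set against B3LYP-D3(BJ)/def2-SVP, M06-2X/6-311+G(d,p)//B3LYP-D3(BJ)/def2-SVP raises the barrier, counted from the separated molecules, by 5.1 kcal/mol; both barriers are in electronic energy in the gas phase. Likewise, set against B3LYP-D3(BJ)/def2-SVP, ωB97X-D/6-311+G(d,p)//B3LYP-D3(BJ)/def2-SVP raises the barrier, counted from the separated molecules, by 4.7 kcal/mol; both barriers are in electronic energy in the gas phase.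

Last, the medium: two solvents and two continuum models remain. Acetonitrile first: going from the gas phase to a conductor-like polarizable continuum model of acetonitrile at B3LYP-D3(BJ)/def2-SVP, in electronic energy, raises the barrier, counted from the separated molecules, by 1.7 kcal/mol. With the other model, going from the gas phase to the SMD (solvation model based on density) continuum model of acetonitrile at B3LYP-D3(BJ)/def2-SVP, in electronic energy, raises the barrier, counted from the separated molecules, by 1.7 kcal/mol. Toluene next: going from the gas phase to a conductor-like polarizable continuum model of toluene at B3LYP-D3(BJ)/def2-SVP, in electronic energy, moves the barrier, counted from the separated molecules, by 1.0 kcal/mol: the two values count as about the same. With the other model, going from the gas phase to the SMD (solvation model based on density) continuum model of toluene at B3LYP-D3(BJ)/def2-SVP, in electronic energy, raises the barrier, counted from the separated molecules, by 1.5 kcal/mol.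

The step has a reaction energy that comes to -82.2 kcal/mol between the minima at the two ends of the path, in electronic energy at ωB97M-V/def2-TZVP//B3LYP-D3(BJ)/def2-SVP in the gas phase. It also shows a reaction energy that comes to -76.2 kcal/mol between the minima at the two ends of the path, in electronic energy at B3LYP-D3(BJ)/def2-SVP in the gas phase.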